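How close can a forecast made from the structures alone come to the barrier and the transition state of this reaction?

Start with what the forecaster could see, and what not. It saw the reaction as drawn: `c1ccc([C:4]#[N+:3][S-:1])cc1.COB(OC)[C:9]#[CH:2]>>COB(OC)[c:9]1[c:4](-c2ccccc2)[n:3][s:1][cH:2]1`. It also knew which bonds change, the level of theory, the medium and what would be asked. What it could not see was any number from the calculation: no energy, no length, no bond order.

The step drawn here, read from left to right, is a 1,3-dipolar cycloaddition of a nitrile sulfide to an alkyne.

Partner A is `[S-:1][N+:3]#[C:4]c1ccccc1`, which bears S1, N3 and C4, and partner B is `[CH:2]#[C:9]B(OC)OC`, which bears C2 and C9. Read the drawing atom by atom. C4 carries the phenyl ring and a triple bond to N3, N3 bears the positive formal charge, and S1 on N3 bears the negative one. C9 carries the boron with its two methoxy groups and a triple bond to C2, and C2 carries the hydrogen. The new bonds are C4-C9 and S1-C2, and the drawn product has a five-membered ring.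

The forecaster reasoned that nitrile sulfides are very reactive dipoles with a small frontier gap. It expected the boron group to speed the reaction, and it expected the phenyl ring to slow it only slightly. From this the forecaster inferred that the barrier should be easy to pass, and it put a figure on that barrier. The forecaster reasoned that the large sulfur atom should give S1-C2 the greater distance of the two forming bonds at the transition state. It expected a strongly exothermic step with both forming bonds still short of their final lengths, and it concluded that the transition state should be early.

Now the calculation comes in, and the barrier is the place to begin. Energies are given in electronic energy at ωB97M-V/def2-TZVP//B3LYP-D3(BJ)/def2-SVP in the gas phase and a barrier is counted from the separated molecules, unless something else is named. Keeping the structures of the saddle point and of the minima on both sides as B3LYP-D3(BJ)/def2-SVP gave them, the barrier in electronic energy above the separated molecules in the gas phase is 2.0 kcal/mol at B3LYP-D3(BJ)/6-31G(d), 7.9 kcal/mol at M06-2X/def2-TZVP, 8.0 kcal/mol at ωB97X-D/def2-TZVP and 5.7 kcal/mol at ωB97M-V/def2-TZVP. The blind forecast of 11.0 kcal/mol for the barrier in electronic energy above the separated molecules at ωB97M-V/def2-TZVP//B3LYP-D3(BJ)/def2-SVP in the gas phase was 5.3 kcal/mol too high.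

For the step as a whole, the calculation has a reaction energy of -82.8 kcal/mol in electronic energy between the separate, relaxed molecules of the two sides at ωB97M-V/def2-TZVP//B3LYP-D3(BJ)/def2-SVP in the gas phase. Along the path the bonds change in one stage.

Next comes the carbon-carbon contact, where the optimised structure has C4-C9 at 2.37 Å at the transition state. The forecast of 2.30 Å for C4-C9 was 0.07 Å too short, which counts as a hit.

On the sulfur side stands S1-C2 at 2.54 Å. The forecast of 2.40 Å for S1-C2 was 0.14 Å too short, which counts as a hit.

For comparison, the drawn ring closes with C4-C9 at 1.45 Å at the product end of the path and S1-C2 at 1.72 Å.

What does it cost each partner to reach the transition state? For partner A the calculation has an electronic distortion energy of partner A of 14.6 kcal/mol at B3LYP-D3(BJ)/def2-SVP in the gas phase. Partner B comes with an electronic distortion energy of partner B of 7.0 kcal/mol at B3LYP-D3(BJ)/def2-SVP in the gas phase. Against these stands an electronic interaction energy of -19.7 kcal/mol between the two distorted partners at the transition state at B3LYP-D3(BJ)/def2-SVP in the gas phase.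

That leaves the question of how far the bonds have come, and here the bond orders are of Wiberg's kind, in the IAO basis and the charges are IAO charges, at B3LYP-D3(BJ)/def2-SVP. Between the partners, partner A has given up 0.10 e of charge at the transition state, and partner B has taken up 0.10 e of charge at the transition state. On the forming bonds, C4-C9 has made 18% of its change in bond order at the transition state, and S1-C2 has made 25% of its change in bond order. On average the two forming bonds stand at 21% of their change in bond order. The blind forecast that the transition state would be early holds: the transition state is early.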